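Question: for the rearrangement `[H]/N=C1\C[NH:4][C:6](=O)[N:3]=[CH:9]1>>[H]/N=C1\C[NH:4][CH:9]1[N:3]=[C:6]=O`, how high is the barrier at each of the levels applied to one and the same saddle point?

Answer. Two bonds carry the change of the skeleton: N4-C9 forms and N4-C6 breaks. Read from the drawn structures, the reactant `[H]/N=C1/[CH:9]=[N:3][C:6](=O)[NH:4]C1` is a six-membered ring in which N4 is bonded to the carbonyl carbon C6, C6 is bonded to N3, and N3 is doubly bonded to C9. N4 lets go of C6 and attaches itself to C9. In the same step C9-N3 drops to a single bond and C6-N3 rises to a double bond. C6 thereby leaves the ring and, with its oxygen and N3, becomes an isocyanate group hanging on C9. What remains in the product `[H]/N=C1\C[NH:4][CH:9]1[N:3]=[C:6]=O` is a four-membered ring that holds N4, C9, the imine carbon and the methylene carbon. At the saddle point the reacting atoms N4, C6, N3 and C9 form a ring of four atoms.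

The saddle point and the minima on both sides of it were optimised at B3LYP-D3(BJ)/def2-SVP; each further level is a single point on those geometries. What is open, then, is this: how high is the climb at the geometry's own level, what does each of the other levels give for it, and by how much does each differ from the first? One convention comes before any energy: the level is B3LYP-D3(BJ)/def2-SVP in the gas phase and the energies are given in electronic energy, unless something else is named; a barrier is counted from the minimum at the reactant end of the path.

For the climb itself, the barrier in electronic energy above the minimum at the reactant end of the path in the gas phase, always with the saddle point and the minima on both sides as optimised at B3LYP-D3(BJ)/def2-SVP, comes to 60.6 kcal/mol at B3LYP-D3(BJ)/def2-SVP, 60.5 kcal/mol at B3LYP/def2-SVP, 59.4 kcal/mol at M06-2X/def2-TZVP and 57.2 kcal/mol at ωB97M-V/def2-TZVP.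

The reaction energy is the second quantity. The geometry's own level yields a reaction energy of 20.7 kcal/mol in electronic energy between the minima at the two ends of the path at B3LYP-D3(BJ)/def2-SVP in the gas phase. Leaving the dispersion term away, one finds a reaction energy of 19.6 kcal/mol in electronic energy between the minima at the two ends of the path at B3LYP/def2-SVP//B3LYP-D3(BJ)/def2-SVP in the gas phase. Next stands a reaction energy of 19.0 kcal/mol in electronic energy between the minima at the two ends of the path at M06-2X/def2-TZVP//B3LYP-D3(BJ)/def2-SVP in the gas phase. The fourth level in the row returns a reaction energy of 19.0 kcal/mol in electronic energy between the minima at the two ends of the path at ωB97M-V/def2-TZVP//B3LYP-D3(BJ)/def2-SVP in the gas phase.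

Now the shifts of the barrier against the geometry's own level, in the same order. As for the dispersion term, at B3LYP-D3(BJ)/def2-SVP, in electronic energy, the D3(BJ) dispersion term moves the barrier, counted from the minimum at the reactant end of the path, by 0.1 kcal/mol, which counts as about the same. For the next level, in electronic energy in the gas phase, the change from B3LYP-D3(BJ)/def2-SVP to M06-2X/def2-TZVP//B3LYP-D3(BJ)/def2-SVP lowers the barrier, counted from the minimum at the reactant end of the path, by 1.2 kcal/mol. Finally, in electronic energy in the gas phase, the change from B3LYP-D3(BJ)/def2-SVP to ωB97M-V/def2-TZVP//B3LYP-D3(BJ)/def2-SVP lowers the barrier, counted from the minimum at the reactant end of the path, by 3.4 kcal/mol.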